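Faced with `FC(F)(F)[C:4]([CH:5]=[CH2:8])=[O:7].CCO[C:9](C)=[CH2:1]>>CCO[C@:9]1(C)[O:7][C:4](C(F)(F)F)=[CH:5][CH2:8][CH2:1]1`, the forecaster reasoned that the trifluoromethyl group would pull electron density out of the enone. The step drawn here, read from left to right, is a hetero-Diels-Alder reaction of a heterodiene with an alkene. Partner A is `[CH2:8]=[CH:5][C:4](=[O:7])C(F)(F)F`, which bears C4, C5, O7 and C8, and partner B is `[CH2:1]=[C:9](C)OCC`, which bears C1 and C9. Comparing the two sides of the drawing, two new bonds appear, C8-C1 and O7-C9, and they close a six-membered ring. C5-C4 rises to a double bond, and C8-C5, C4-O7 and C1-C9 each drop to a single bond.

The forecaster reasoned that C8 would be strongly electrophilic. The forecaster reasoned that the ethoxy group on C9 would push density onto C1, which would make C1 a good nucleophilic end. The forecaster concluded that C8 and C1 would pair up and that the carbon-carbon bond would run ahead of the oxygen-carbon bond. The forecaster pictured C8-C1 as a clearly forming bond at the transition state. The forecaster expected O7-C9 to be only loosely developed there, so the oxygen-carbon distance should be much longer than the carbon-carbon one. The forecaster argued that partner A would accept electrons and partner B would give them so readily that the barrier should be low. The forecaster judged the step quite exothermic, so the transition state should sit early along the path.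

Now for the structure itself: how close have the two ends come at the saddle point? The optimised transition state has C8-C1 at 1.97 Å at the transition state; the forecast of 2.15 Å for C8-C1 proved 0.18 Å too long. For the oxygen end, the structure has O7-C9 at 2.91 Å, and the forecast of 2.70 Å for O7-C9 proved 0.21 Å too short. For scale, the product end of the path has C8-C1 at 1.54 Å at the product end of the path and O7-C9 at 1.46 Å.

Distances are one measure, and the electrons give another. The charges are IAO charges and the bond orders are of Wiberg's kind, in the IAO basis, at B3LYP-D3(BJ)/def2-SVP. The two new bonds appear as C8-C1 with a bond order of 0.51 at the transition state and O7-C9 with a bond order of 0.07. Inside partner A, the structure has C5-C4 with a bond order of 1.31, C8-C5 with a bond order of 1.36 and C4-O7 with a bond order of 1.56. Inside partner B, it has C1-C9 with a bond order of 1.38. As a share of the whole change, C8-C1 stands at 49% of its change in bond order, and O7-C9 stands at 7% of its change in bond order. On average the two forming bonds stand at 28% of their change in bond order. The blind forecast that the transition state would be early holds: the saddle point is early. The path runs in two stages through a single transition state, with no minimum between them.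

What about the electrons moving between the two molecules? Among the frontier orbitals of the separate partners, the gap from the HOMO of partner B to the LUMO of partner A at B3LYP-D3(BJ)/def2-SVP, 3.4 eV, is smaller than the gap from the HOMO of partner A to the LUMO of partner B at B3LYP-D3(BJ)/def2-SVP, 8.7 eV. At the saddle point, partner B has given up 0.38 e of charge at the transition state. At O7 the comparison is O7 with a charge of -0.40 e at the reactant end of the path against O7 with a charge of -0.53 e at the transition state.

That leaves the question of cost. Unless something else is named, an energy here is an enthalpy at ωB97M-V/def2-TZVP on geometries from B3LYP-D3(BJ)/def2-SVP in the gas phase and a barrier is counted from the complex of the two partners. Bent into its transition-state shape, partner A carries an electronic distortion energy of partner A of 14.4 kcal/mol at B3LYP-D3(BJ)/def2-SVP in the gas phase. Partner B, for its part, carries an electronic distortion energy of partner B of 12.3 kcal/mol at B3LYP-D3(BJ)/def2-SVP in the gas phase. Set against these stands an electronic interaction energy of -25.0 kcal/mol between the two distorted partners at the transition state at B3LYP-D3(BJ)/def2-SVP in the gas phase. The whole step carries a -30.5 kcal/mol reaction energy at ωB97M-V/def2-TZVP//B3LYP-D3(BJ)/def2-SVP in the gas phase, in enthalpy, between the minima at the two ends of the path. For the climb to the saddle point, the calculation gives an 11.3 kcal/mol barrier at ωB97M-V/def2-TZVP//B3LYP-D3(BJ)/def2-SVP in the gas phase, in enthalpy, above the complex of the two partners, and the blind forecast of 12.0 kcal/mol for the barrier in enthalpy above the complex of the two partners at ωB97M-V/def2-TZVP//B3LYP-D3(BJ)/def2-SVP in the gas phase proved 0.7 kcal/mol too high, which counts as a hit.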